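A: Start with what could be seen from the drawings alone. The reactant is `C[C@@H]1[C@]2(C)[CH2:2][C@@H:6]2[O:7]1`, a three-membered carbon ring fused to a four-membered ring that holds O7. The product is `C[C@@H]1C(C)([CH3:2])[C-:6]=[O+:7]1`, drawn with a formal negative charge on C6 and a formal positive charge on O7.

B: Which bonds have to change to get from one to the other?

A: Three as drawn. C6-H6 breaks, C6-C2 breaks, and C2-H6 forms. So H6 moves from the ring-fusion carbon onto the methylene carbon, which becomes a methyl group, and the three-membered ring is gone. The four-membered ring with the oxygen stays. The reacting atoms C2, C6 and H6 make up a ring of three atoms at the saddle point.

B: And C6 ends up with only two neighbours, O7 and the quaternary carbon. What did the forecaster make of that?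

A: The forecaster read the step as the reverse of an intramolecular carbene insertion into the neighbouring methyl group. The product was expected to be costly, held up only by donation from the oxygen lone pair into the empty orbital at C6. Opening the small ring should help, the forecaster reasoned, but should fall short of paying for two broken bonds.

B: How did that turn into a barrier?

A: The reverse insertion was expected to need only a small climb. The forward barrier should then sit close to the reaction energy and a little above it, and the forecaster placed the guess accordingly.

B: And the geometry?

A: From such a costly product the forecaster expected a late transition state. H6 should already be mostly bonded to C2, with the new bond stretched only modestly beyond its final value. The link between C6 and C2 should be largely severed, so that the picture would be that of the carbene beside an intact methyl group.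

B: Then the calculation. Which level?

A: B3LYP-D3(BJ)/def2-SVP, gas phase. At this level the path runs in one stage. The saddle point shows C2-H6 at 1.37 Å and C6-H6 at 1.31 Å and C6-C2 at 1.93 Å at the transition state.

B: What are the reference lengths at the ends of the path?

A: The starting structure has C6-H6 measuring 1.09 Å at the reactant end of the path and C6-C2 measuring 1.50 Å. The finished methyl group has C2-H6 measuring 1.10 Å at the product end of the path.

B: Where does the hydrogen sit between its two carbons?

A: On lengths, C6-H6 at the transition state, 1.31 Å, is shorter than C2-H6, 1.37 Å. On bond orders, the Wiberg bond order (IAO basis) of C2-H6 at the transition state, 0.40, is smaller than that of C6-H6, 0.53.

B: And progress, bond by bond?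

A: This level gives three figures: C2-H6 has come 41% of the way from its reactant to its product Wiberg bond order at the transition state; C6-H6 has come 44% of the way from its reactant to its product Wiberg bond order; C6-C2 has come 47% of the way from its reactant to its product Wiberg bond order. Their average is a mean progress of 44% over the three forming and breaking bonds (by Wiberg bond order).

B: Does the oxygen take part at that point?

A: The calculation gives a Wiberg bond order (IAO basis) of 1.12 for O7-C6. For the charge on the carbon beside it there is an IAO charge of 0.08 e on C6 at the reactant end of the path and then an IAO charge of -0.06 e on C6 at the transition state.

B: Now the energies.

A: This level gives a barrier of 55.2 kcal/mol in electronic energy above the minimum at the reactant end of the path. The step as a whole comes with a reaction energy of 27.5 kcal/mol in electronic energy. At this level the barrier sits further above the reaction energy than forecast, so the reverse insertion needs a larger climb than the forecaster expected.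

B: Go through the guesses one at a time. The barrier?

A: On the height, the forecast of 52.0 kcal/mol for the barrier in electronic energy came out 3.2 kcal/mol too low.

B: The character of the saddle point?

A: The blind forecast that the transition state would be late does not hold: the transition state is central.

B: The new bond to the migrating atom?

A: The blind forecast of 1.30 Å for C2-H6 at the transition state came out 0.07 Å too short, which counts as a hit.

B: And the ring bond that opens?

A: The forecast of 2.15 Å for C6-C2 came out 0.22 Å too long.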